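`F[C:7]([CH:4]=[CH2:5])=[CH2:1].CSC1=CC(=O)[CH:2]=[CH:3]C1=O`

The forecaster thought at once of the two carbonyl groups on the ring, and it judged the alkene that carries C2 and C3 to be strongly electron-poor. The drawing behind that thought is `F[C:7]([CH:4]=[CH2:5])=[CH2:1].CSC1=CC(=O)[CH:2]=[CH:3]C1=O>>CSC1=CC(=O)[C@H:2]2[CH2:1][C:7](F)=[CH:4][CH2:5][C@H:3]2C1=O`.

As drawn, from left to right, this step is a Diels-Alder reaction.

Partner A is `[CH2:5]=[CH:4][C:7](=[CH2:1])F`, which bears C1, C4, C5 and C7, and partner B is `CSC1=CC(=O)[CH:2]=[CH:3]C1=O`, which bears C2 and C3. Read off the drawing, C7 carries the fluorine, and C1 and C5 are the two open ends of partner A, with C4 as the other inner carbon. On partner B the methylthio group stands on the other ring alkene, while C2 and C3 carry only hydrogen. The bonds C1-C2 and C5-C3 form, which closes a new ring of six carbons onto the old one. C7-C1, C5-C4 and C3-C2 drop to single bonds, and C4-C7 rises to a double bond.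

The forecaster reasoned that the fluorine would be a weak pi donor that lifts the nucleophilic character of partner A a little, mainly at C1. It reasoned that the methylthio group would push electrons into the carbonyl group next to C2 and soften its pull. That should leave C2 as the more electrophilic of the two reacting carbons. The forecaster concluded that the most nucleophilic end would meet the most electrophilic carbon, so C1-C2 should be the shorter forming bond at the transition state and C5-C3 should trail it. The forecaster reasoned that the methylthio group would slightly weaken partner B and that partner A would have to reach its reactive form from its more stable extended form, so the barrier should sit somewhat above the lowest values seen for quinones. The forecaster expected a strongly exothermic step, but it judged that the forming distances and the partly developed pyramidalization would put the transition state in the central region.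

Now to the calculated structure. The path has a single stage. The reacting atoms of the transition state form a ring of six atoms, in the endo arrangement.

The optimised saddle point places C1-C2 at 2.19 Å at the transition state. The forecast of 2.20 Å for C1-C2 was 0.01 Å too long, which counts as a hit. The other new bond appears as C5-C3 at 2.28 Å. Turning to this bond's length, the forecast of 2.40 Å for C5-C3 was 0.12 Å too long, which counts as a hit. C1-C2 at the transition state, 2.19 Å, is shorter than C5-C3, 2.28 Å. The finished ring has C1-C2 at 1.54 Å at the product end of the path and C5-C3 at 1.53 Å.

Lengths are one measure of a bond, and electrons shared are another. By bond order is meant the Wiberg bond order in the IAO basis, by charge the IAO charge, at B3LYP-D3(BJ)/def2-SVP. In those terms the saddle point carries C1-C2 with a bond order of 0.38 at the transition state and C5-C3 with a bond order of 0.32. The bonds drawn double in the starting molecules appear as C5-C4 with a bond order of 1.51, C7-C1 with a bond order of 1.43 and C3-C2 with a bond order of 1.41. The bond between the two inner carbons of partner A appears as C4-C7 with a bond order of 1.34.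

How far have the new bonds come? C1-C2 has covered 38% of the way to its product bond order, and C5-C3 has covered 32% of the way to its product bond order. On average the two forming bonds stand at 35% of their change in bond order. Now the position along the path: the blind forecast that the transition state would be central does not hold: the saddle point is early.

Charge moves between the two molecules on the way up as well. Partner A has given up 0.16 e of charge at the transition state, and partner B has taken up 0.16 e of charge at the transition state.

What remains is the energy of the step. Unless something else is named, an energy here is an electronic energy at ωB97M-V/def2-TZVP on geometries from B3LYP-D3(BJ)/def2-SVP in the gas phase and a barrier is counted from the separated molecules. Over the whole step the calculation has a reaction energy that comes to -44.7 kcal/mol between the separate, relaxed molecules of the two sides, in electronic energy at ωB97M-V/def2-TZVP//B3LYP-D3(BJ)/def2-SVP in the gas phase.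

The climb to the saddle point can be split into what each partner pays to change shape and what the two win back from their contact. The 21.1 kcal/mol of electronic energy to distort partner A, the 10.2 kcal/mol of electronic energy to distort partner B and the electronic interaction energy of -23.9 kcal/mol between them add up to the barrier of 7.4 kcal/mol in electronic energy above the separated molecules at B3LYP-D3(BJ)/def2-SVP in the gas phase. The electronic distortion energy of partner B at B3LYP-D3(BJ)/def2-SVP in the gas phase, 10.2 kcal/mol, is smaller than that of partner A, 21.1 kcal/mol.

Changing the medium is the next question a bench chemist asks of a model like this one. At B3LYP-D3(BJ)/def2-SVP, in electronic energy, a conductor-like polarizable continuum model of acetonitrile in place of the gas phase lowers the barrier, counted from the separated molecules, by 1.4 kcal/mol. With the other model of the same solvent, at B3LYP-D3(BJ)/def2-SVP, in electronic energy, the SMD (solvation model based on density) continuum model of acetonitrile in place of the gas phase lowers the barrier, counted from the separated molecules, by 1.2 kcal/mol. At B3LYP-D3(BJ)/def2-SVP, in electronic energy, a conductor-like polarizable continuum model of toluene in place of the gas phase moves the barrier, counted from the separated molecules, by 0.7 kcal/mol: the two values count as about the same. With the other model of that solvent, at B3LYP-D3(BJ)/def2-SVP, in electronic energy, the SMD (solvation model based on density) continuum model of toluene in place of the gas phase moves the barrier, counted from the separated molecules, by 0.1 kcal/mol: the two values count as about the same.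

Last comes the height of the barrier across the methods. On the geometries optimised at B3LYP-D3(BJ)/def2-SVP, the saddle point's and those of the minima on both sides, the barrier in electronic energy above the separated molecules in the gas phase comes to 7.4 kcal/mol at B3LYP-D3(BJ)/def2-SVP, 10.5 kcal/mol at M06-2X/6-31G(d), 13.5 kcal/mol at ωB97X-D/6-311+G(d,p), 11.7 kcal/mol at ωB97X-D/def2-SVP and 14.2 kcal/mol at ωB97M-V/def2-TZVP. The blind forecast of 14.0 kcal/mol for the barrier in electronic energy above the separated molecules at ωB97M-V/def2-TZVP//B3LYP-D3(BJ)/def2-SVP in the gas phase was 0.2 kcal/mol too low, which counts as a hit.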